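Question: how high is the barrier, and what does the transition state look like, when the aldehyde `NC(=O)CC=O` adds its formyl carbon-hydrogen bond to the double bond of propene `C=CC` to give the ketone `CC(C)C(=O)CC(N)=O`?

The forecaster could see the structures, the list of bonds that change, the method and the medium. It could see no energy, no length and no bond order from the calculation. With labels the reaction reads `C[CH:4]=[CH2:3].NC(=O)C[CH:1]=O>>C[CH:4]([C:1](=O)CC(N)=O)[CH3:3]`. In the reactants H1 is bonded to the carbonyl carbon C1, and C3 is the unsubstituted end of the alkene, while C4 bears the methyl group. In the product C4 is bonded to C1 and the former H1 sits on C3. Between these two pictures C3-H1 forms, C4-C1 forms and C1-H1 breaks, and C4-C3 drops to a single bond. The four reacting atoms C1, H1, C3 and C4 make up a ring of four at the transition state.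

The forecaster reasoned that a ring of four atoms is an unfavourable arrangement of orbitals for adding a sigma bond to a pi bond. It therefore expected a very high barrier in the gas phase, even though it judged the overall exchange of bonds to release energy. The methyl group on C4 and the amide-bearing methylene next to C1 were expected to shift that height only slightly. In the forecaster's view the barrier would be mainly a matter of geometry. Given the release of energy, the forecaster concluded that the transition state should be central. It pictured the formyl hydrogen in the middle of its transfer, and it guessed the distance from H1 to C3 on that assumption. The forecaster assumed that carbon-carbon bond formation comes after the hydrogen shift in a transition state of this kind, so it expected C4-C1 to be quite long there.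

The RGD1 data set reports no path followed from this saddle point at a DFT level; it assigned the saddle point to this reaction with a trained classifier. The saddle point and the energies are the set's: electronic energies at B3LYP-D3/TZVP in the gas phase, each side as the set optimised it, each molecule on its own. Ours, at B3LYP-D3(BJ)/def2-SVP on the set's geometries, are the bond orders (Wiberg, IAO basis) and the IAO charges.

The geometry comes first. The saddle point shows C3-H1 at 1.60 Å and C4-C1 at 1.77 Å and C1-H1 at 1.23 Å at the transition state. The bond orders belonging to these lengths are a C3-H1 bond order of 0.25, a C4-C1 bond order of 0.62 and a C1-H1 bond order of 0.61. The alkene bond has a C4-C3 bond order of 1.19. On how far each forming bond has come: C4-C1 stands at 65% of its change in bond order, and C3-H1 stands at 25% of its change in bond order. For the breaking bond, C1-H1 stands at 33% of its change in bond order. On the two forming bonds: at the transition state, C4-C1 is further along than C3-H1. The forecaster's guess that carbon-carbon bond formation comes after the hydrogen shift does not hold. Over the whole ring, on average the three forming and breaking bonds stand at 41% of their change in bond order at the transition state. The charges in the ring are a charge of 0.25 e on C1, a charge of 0.11 e on H1 and a charge of -0.16 e on C4.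

Now the energies. For the addition the calculation gives a barrier of 49.2 kcal/mol above the separate reactants. For the overall change it gives a reaction energy that comes to -29.7 kcal/mol. The back reaction faces a 78.9 kcal/mol reverse barrier above the product.

The verdicts can be taken item by item. On the height: the blind forecast of 57.0 kcal/mol for the barrier was 7.8 kcal/mol too high. On the position of the transition state: the blind forecast that the transition state would be central holds: this is a central transition state. On the bond to hydrogen: the blind forecast of 1.45 Å for C3-H1 at the transition state was 0.15 Å too short, which counts as a hit. On the carbon-carbon bond: the forecast of 2.10 Å for C4-C1 was 0.33 Å too long.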